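In the 3,3,3-trifluoropropyl member, `C[C:1](=[O:6])[O:3][CH2:7][CH2:2]C(F)(F)F`, a trifluoromethyl group stands on C2, and C2 is joined to the methylene carbon C7 that carries O3. In the but-3-enyl member, `C=C[CH2:2][CH2:7][O:3][C:1](C)=[O:6]`, the same place on C2 is taken by a vinyl group, and in the 3-chloropropyl member, `C[C:1](=[O:6])[O:3][CH2:7][CH2:2]CCl`, by a chloromethyl group. In the cyclobutyl member, `C[C:1](=[O:6])[O:3][CH:7]1CC[CH2:2]1`, C2 and C7 are both atoms of a four-membered ring, joined directly and also through two further methylene carbons.

At the reacting atoms the four esters share the rest: an acetyl carbon C1 bearing the carbonyl oxygen O6 and the ester oxygen O3, and a hydrogen H2 on C2. The reaction is the same in all of them, as drawn for the 3,3,3-trifluoropropyl member in `C[C:1](=[O:6])[O:3][CH2:7][CH2:2]C(F)(F)F>>C[C:1]([OH:6])=[O:3].FC(F)(F)[CH:2]=[CH2:7]`. H2-O6 forms while H2-C2 and C7-O3 break. C2-C7 rises to a double bond, O3-C1 rises to a double bond and C1-O6 drops to a single bond. The atoms O6, C1, O3, C7, C2 and H2 form a ring of six atoms at the transition state. Acetic acid leaves in every case, and the other product is, in turn, `[CH2:7]=[CH:2]C(F)(F)F`, `C=C[CH:2]=[CH2:7]`, `[CH2:7]=[CH:2]CCl` and `[CH:2]1=[CH:7]CC1`. As drawn, three members form a group with an open chain and a methylene carbon at C7, and they differ in what stands on C2. The cyclobutyl member stands apart, with C2 and C7 in its ring.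

The forecaster pictured a transition state with positive charge growing on C7. It expected the but-3-enyl member to have the lowest barrier, with H2-C2 weakened by the neighbouring vinyl group and the new double bond conjugated with the old one. The forecaster reasoned that the chloromethyl and trifluoromethyl groups would both work against the positive charge on C7. The forecaster judged that the trifluoromethyl group would do this more strongly. The 3-chloropropyl member should then lie below the 3,3,3-trifluoropropyl member, with both above the but-3-enyl member. The forecaster expected the highest barrier for the cyclobutyl member because its ring would resist the flattening at C2 and C7.

Unless something else is named, an energy here is an electronic energy at ωB97M-V/def2-TZVP on geometries from B3LYP-D3(BJ)/def2-SVP in the gas phase, and a barrier is counted from the reactant at its lowest located minimum. The blind forecast that the barriers would rise in the order the but-3-enyl member, the 3-chloropropyl member, the 3,3,3-trifluoropropyl member and the cyclobutyl member does not hold: in rising order of the barrier in electronic energy above the reactant at its lowest located minimum at ωB97M-V/def2-TZVP//B3LYP-D3(BJ)/def2-SVP in the gas phase: the 3,3,3-trifluoropropyl member, 49.4 kcal/mol, and the but-3-enyl member, 49.9 kcal/mol, about the same; the 3-chloropropyl member, 52.2 kcal/mol; the cyclobutyl member, 54.2 kcal/mol.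

What do the reacting atoms look like at these transition states? By bond order is meant the Wiberg bond order in the IAO basis, by charge the IAO charge, at B3LYP-D3(BJ)/def2-SVP. The transition state is central in all four members. The three forming and breaking bonds have made 52% of their change in bond order on average at the transition state of the but-3-enyl member, and the three forming and breaking bonds have made 55% of their change in bond order on average at the transition state of the 3,3,3-trifluoropropyl member. How evenly do these bonds change? The calculation assigns a synchronicity of 0.92 at the transition state of the cyclobutyl member and a synchronicity of 0.97 at the transition state of the 3-chloropropyl member. Beside these stand a synchronicity of 0.93 at the transition state of the 3,3,3-trifluoropropyl member and a synchronicity of 0.96 at the transition state of the but-3-enyl member. Within single members, C7-O3 and H2-O6 are about equally far along at the transition state of the but-3-enyl member. For one further pair of bonds, at the transition state of the 3,3,3-trifluoropropyl member, H2-C2 and H2-O6 are about equally far along.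

Now the reaction energies. In rising order of the reaction energy in electronic energy between the separate, relaxed molecules of the two sides at ωB97M-V/def2-TZVP//B3LYP-D3(BJ)/def2-SVP in the gas phase: the but-3-enyl member, 14.0 kcal/mol; the 3-chloropropyl member, 18.9 kcal/mol; the 3,3,3-trifluoropropyl member, 20.1 kcal/mol; the cyclobutyl member, 24.2 kcal/mol. Does the reaction energy go along with the barrier here?

Among the four members, in four of the five pairs that differ in both, the lower barrier in electronic energy above the reactant at its lowest located minimum at ωB97M-V/def2-TZVP//B3LYP-D3(BJ)/def2-SVP in the gas phase goes with the lower reaction energy between the separate, relaxed molecules of the two sides, in the other one with the higher.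

The distance C7-O3 at the transition state comes next. In rising order of the length of C7-O3 at the transition state: the 3,3,3-trifluoropropyl member, 1.84 Å; the but-3-enyl member, 1.89 Å; the 3-chloropropyl member, 1.93 Å; the cyclobutyl member, 2.04 Å. Does this distance go along with the barrier?

Among the four members, in every pair that differs in both, the lower barrier in electronic energy above the reactant at its lowest located minimum at ωB97M-V/def2-TZVP//B3LYP-D3(BJ)/def2-SVP in the gas phase goes with the shorter C7-O3 distance at the transition state.

The charge on O3 at the transition state comes next. In rising order of the charge on O3 at the transition state: the cyclobutyl member, -0.48 e; the 3-chloropropyl member, -0.43 e, and the but-3-enyl member, -0.43 e, about the same; the 3,3,3-trifluoropropyl member, -0.40 e. Does the charge on O3 go along with the barrier?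

Among the four members, in every pair that differs in both, the lower barrier in electronic energy above the reactant at its lowest located minimum at ωB97M-V/def2-TZVP//B3LYP-D3(BJ)/def2-SVP in the gas phase goes with the less negative charge on O3 at the transition state; in one further pair the barrier differs though that charge does not.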